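`C[CH:9]=[C:8]=O.FC(F)(F)[CH:7]=[O:5]>>C[C@H:9]1[C:8](=O)[O:5][C@H:7]1C(F)(F)F`

`O=[C:8]=[CH:9]F.FC(F)(F)[CH:7]=[O:5]>>O=[C:8]1[C@@H:9](F)[C@@H:7](C(F)(F)F)[O:5]1`

The pair shown is made of two reactions of a single class: from left to right as drawn, a [2+2] cycloaddition of a ketene with a carbonyl compound to a beta-lactone each time.

Both reactions have the same aldehyde on the left-hand side: its carbonyl carbon C7 is double-bonded to O5 and carries a trifluoromethyl group. Its partner in each case is a ketene, a chain of C9 double-bonded to C8 and C8 double-bonded to an oxygen atom. The right-hand side of each reaction is a single molecule, a beta-lactone with a four-membered ring. Two bonds are present on the right-hand side that the left-hand side lacks, C9-C7 and C8-O5, and they close the ring through C9, C8, O5 and C7. C9-C8 drops to a single bond, and C7-O5 drops to a single bond; no bond between two atoms is lost outright. The one group that is changed stands on C9: a methyl group in the methyl member, a fluorine atom in the fluoro member. It sits directly on an atom whose bonds change, on both sides of the reaction. On the left-hand side that atom is the end of the ketene chain; on the right-hand side it is the ring carbon bonded to C8 and C7.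

The four numbers rest on the structures optimised at B3LYP-D3(BJ)/def2-SVP; only the level changes; the reaction energies stay electronic and in the gas phase; a difference of 1.0 kcal/mol or less is too close to call; above that, the lower reaction energy is the more negative or less positive one; right-hand side less left-hand side, taken between the separate, relaxed molecules of the two sides: that is either member's reaction energy.

At B3LYP/def2-SVP the methyl member shows a reaction energy of -35.4 kcal/mol, the fluoro member one of -44.5 kcal/mol; the difference comes to 9.1 kcal/mol, and the lower value belongs to the fluoro member.

The methyl member has a reaction energy of -40.4 kcal/mol at B3LYP-D3(BJ)/def2-SVP, the fluoro member one of -48.4 kcal/mol; the two differ by 8.0 kcal/mol, with the fluoro member the lower.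

Run the fluoro member's reaction forwards and the methyl member's backwards, on paper: the energy of that exchange is the fluoro member's reaction energy less the methyl member's.

Between B3LYP/def2-SVP and B3LYP-D3(BJ)/def2-SVP the shifts in reaction energy are -5.0 kcal/mol for the methyl member, -3.9 kcal/mol for the fluoro member; that takes the difference from -9.1 kcal/mol to -8.0 kcal/mol: a change of 1.1 kcal/mol.

In this class, where 461 pairs of 357 reactions are counted, 0.9 kcal/mol is the median size of a difference's change, 5.4 kcal/mol that of a reaction energy's shift; in eight pairs out of ten the change is 1.5 kcal/mol or less; a lower member can be named at B3LYP/def2-SVP in 396 pairs: at B3LYP-D3(BJ)/def2-SVP the same member is lower in 379, the other in none, and the call is too close in 17; this pair is part of that count.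

On a further pair from this class, the difference at B3LYP/def2-SVP is kept as the estimate at B3LYP-D3(BJ)/def2-SVP, with 1.5 kcal/mol either way covering eight cases out of ten; of the 396 ranked pairs the ranking survives in 379; the 0.9 kcal/mol of a difference compares with 5.4 kcal/mol for a reaction energy on its own: at least double; the counts compare one setting with the other and give no verdict on either level.

The rule, applied to this pair, misses by 1.1 kcal/mol, within the 1.5 kcal/mol allowed; the ranking is the same both times: the fluoro member lies lower at B3LYP/def2-SVP and at B3LYP-D3(BJ)/def2-SVP.

How often such an estimate holds was counted on some computed cases of the class; for further cases it may hold less often.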